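`C/[C:1](=[CH:2]/[C:3](C(F)(F)F)=[O:6])[O:8][C:5](=O)c1cccc(C#N)c1`

Both reactants are built on the same frame: a methyl group on C1, one hydrogen on C2 and a trifluoromethyl group on C3. O8 links C1 to the acyl carbon C5, and O6 is the carbonyl oxygen on C3. The two structures are `C/[C:1](=[CH:2]/[C:3](=[O:6])C(F)(F)F)[O:8][C:5](=O)c1cccc(C#N)c1` and `C/[C:1](=[CH:2]/[C:3](=[O:6])C(F)(F)F)[O:8][C:5](=O)c1ccccc1F`. In the step, O6-C5 forms and O8-C5 breaks, so the acyl group passes from O8 to O6. C3-C2 rises to a double bond, C1-O8 rises to a double bond, O6-C3 drops to a single bond and C2-C1 drops to a single bond.

What has been changed? Only the aryl group on C5, the atom at which both of these bonds end. One member has a 3-cyanophenyl group there, the other a 2-fluorophenyl group. The ring is attached directly to this reacting atom, and the cyano and fluoro substituents sit further off on that ring.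

What should the substituent do to the barrier? The forecaster pictured C5 with tetrahedral character and extra negative charge on its carbonyl oxygen. It reasoned that the aryl substituent would tune how electrophilic C5 is. The forecaster expected the meta cyano group to pull density from C5 and to lower the barrier. The forecaster thought the ortho fluorine would help somewhat less. It reasoned that both substituents would act remotely through the ring. The forecaster expected the 3-cyanophenyl member to have the lower barrier, and it guessed a definite size for the gap.

The level is ωB97M-V/def2-TZVP//B3LYP-D3(BJ)/def2-SVP in the gas phase and the energies are given in electronic energy, unless something else is named; a barrier is counted from the reactant at its lowest located minimum. The blind forecast that the 3-cyanophenyl member would have the lower barrier does not hold: the barrier in electronic energy above the reactant at its lowest located minimum at ωB97M-V/def2-TZVP//B3LYP-D3(BJ)/def2-SVP in the gas phase for the 3-cyanophenyl member, 17.5 kcal/mol, is higher than that for the 2-fluorophenyl member, 16.2 kcal/mol.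

As for the size, the calculation finds that the barrier in electronic energy above the reactant at its lowest located minimum at ωB97M-V/def2-TZVP//B3LYP-D3(BJ)/def2-SVP in the gas phase of the 3-cyanophenyl member lies 1.3 kcal/mol above that of the 2-fluorophenyl member. The blind forecast of 1.3 kcal/mol for the gap by which the 3-cyanophenyl member would lie below the other, both barriers taken in electronic energy above the reactant at its lowest located minimum at ωB97M-V/def2-TZVP//B3LYP-D3(BJ)/def2-SVP in the gas phase, came out 2.6 kcal/mol too large.

How long are O6-C5 and O8-C5 at each transition state? In the optimised structures, O6-C5 at the transition state of the 3-cyanophenyl member, 1.76 Å, and O8-C5, 1.77 Å, are about the same. Turning to the other member, O6-C5 at the transition state of the 2-fluorophenyl member, 1.76 Å, and O8-C5, 1.77 Å, are about the same.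

By bond order is meant the Wiberg bond order in the IAO basis, at B3LYP-D3(BJ)/def2-SVP. With that measure in hand, how far has each bond come in the two members? The two members are about the same in the O6-C5 distance, the O8-C5 distance, the share of its change in bond order that O6-C5 has made and the share of its change in bond order that O8-C5 has made, all at the transition state. The transition state is central in both members.

Where does the step end? The products are `CC(=O)/C=C(\OC(=O)c1cccc(C#N)c1)C(F)(F)F` and `CC(=O)/C=C(\OC(=O)c1ccccc1F)C(F)(F)F`. The reaction energy in electronic energy between the separate, relaxed molecules of the two sides at ωB97M-V/def2-TZVP//B3LYP-D3(BJ)/def2-SVP in the gas phase for the 2-fluorophenyl member, 0.3 kcal/mol, and that for the 3-cyanophenyl member, 0.0 kcal/mol, are about the same.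

The final comparison sets the two barriers side by side once again, and the barrier in electronic energy above the reactant at its lowest located minimum at B3LYP-D3(BJ)/def2-SVP in the gas phase for the 2-fluorophenyl member, 13.8 kcal/mol, is lower than that for the 3-cyanophenyl member, 15.8 kcal/mol.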